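`C[SiH:9](C)[CH2:5]/[CH:8]=[CH:6]/C(=O)C(F)(F)F`

Which has to be made and which has to be broken, Si9-C6 or Si9-C5? Read it off the reaction as drawn: `C[SiH:9](C)[CH2:5]/[CH:8]=[CH:6]/C(=O)C(F)(F)F>>C[SiH:9](C)[C@H:6](C(=O)C(F)(F)F)[CH:8]=[CH2:5]`. As drawn, from left to right, this step is a 1,3-silyl shift of an allylsilane.

Start with the reactant. What is it? You have a chain of three carbons, C5, C8 and C6, with a carbonyl carbon at its end. The silicon atom Si9 sits on the methylene carbon C5 and bears two methyl groups and one hydrogen. C5 is joined by a single bond to C8, and C8 is joined by a double bond to C6. That double bond is drawn trans: C5 and the carbonyl carbon stand on opposite sides of it. C6 carries the carbonyl group, and the carbonyl carbon carries a trifluoromethyl group, which makes the molecule a trifluoromethyl ketone.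

What has to happen to these atoms? Si9-C5 breaks and Si9-C6 forms, in the same step. And the carbons between them? C5-C8 rises to a double bond, and C8-C6 drops to a single bond. Count them up and you have one bond formed, one broken and two changing order. The two methyl groups and the hydrogen remain on Si9, and the carbonyl group with its trifluoromethyl group remains on C6.

And the product, `[CH2:5]=[CH:8][C@@H:6](C(=O)C(F)(F)F)[SiH:9](C)C`? New in it are the Si9-C6 bond and a terminal vinyl group, with C8 doubly bonded to the methylene end C5. C6 now bears four different groups: silicon, hydrogen, the carbonyl carbon and C8, and it is drawn as a stereocentre of one defined configuration.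

Geometries from B3LYP-D3(BJ)/def2-SVP; on them electronic energies in the gas phase, barriers from the reactant at its lowest located minimum. The barrier of this step: 37.3 kcal/mol at M06-2X/def2-TZVP; 39.3 kcal/mol at ωB97M-V/def2-TZVP; the move, +2.0 kcal/mol. Over 138 steps of the class, computed alike, that change has a median of +1.5 kcal/mol; its middle eight tenths run from +1.1 kcal/mol to +2.0 kcal/mol: this step lies at the upper edge of that span. In eight of ten or more of these steps the class's median, added to the barrier at M06-2X/def2-TZVP, gave the barrier at ωB97M-V/def2-TZVP to within 0.5 kcal/mol: on a next step of the class computed alike allow for that much. This step's own sum, 38.8 kcal/mol, misses its barrier at ωB97M-V/def2-TZVP by 0.5 kcal/mol: within the allowance; taken as it is, the barrier at M06-2X/def2-TZVP misses that at ωB97M-V/def2-TZVP by 2.0 kcal/mol; this step is one of the 138 steps counted.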